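`C[N+:7](C)([O-:1])[CH2:6]/[CH:2]=[CH:9]/C1CCC1>>C[N:7](C)[O:1][C@@H:9](C1CCC1)[CH:2]=[CH2:6]`

`C[N+:7](C)([O-:1])[CH2:6]/[CH:2]=[CH:9]/c1cccc(F)c1>>C[N:7](C)[O:1][C@@H:9](c1cccc(F)c1)[CH:2]=[CH2:6]`

The two reactions shown share their class: either one, taken from left to right as drawn, is a [2,3]-Meisenheimer rearrangement of an allylic amine oxide.

The two structures differ at one place, the group on C9: a cyclobutyl ring in the cyclobutyl member, a 3-fluorophenyl ring in the 3-fluorophenyl member. In both reactions the left-hand side is an allylic amine oxide: N7 carries the formal positive charge, O1 the formal negative charge, and N7 is bonded to O1 and to C6, the methylene end of a chain in which C2 and C9 share the double bond. The right-hand side is a neutral molecule with O1 bonded to N7 and to C9. C9-O1 is the new bond, and C6-N7 is lost. C2-C6 rises to a double bond, and C9-C2 drops to a single bond. C9 becomes a saturated carbon bearing a hydrogen, O1, C2 and the group, and it is drawn as a stereocentre. The changed group is bonded directly to C9 on both sides, on an atom whose bonds change. In the cyclobutyl member a carbon of the four-membered ring makes this attachment; in the 3-fluorophenyl member a carbon of the six-membered ring makes it, and the fluorine stands meta to that carbon, further off from C9.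

Reactants and products keep their gas-phase structures, and the solvent model is applied to these in a single-point calculation; which member has the lower, that is the more negative, reaction energy is said only for differences above 1.0 kcal/mol; for both members the reaction energy is taken between the reactant and the product, each at its lowest located minimum, right-hand side less left-hand side; the reaction energies compared are electronic ones, from the single level B3LYP-D3(BJ)/def2-SVP. The cyclobutyl member has a reaction energy of -17.4 kcal/mol in the gas phase, the 3-fluorophenyl member one of -12.6 kcal/mol; the difference comes to 4.8 kcal/mol, and the lower value belongs to the cyclobutyl member. For the reaction energy in a conductor-like polarizable continuum model of acetonitrile the calculation returns -8.6 kcal/mol for the cyclobutyl member and -4.9 kcal/mol for the 3-fluorophenyl member; the difference comes to 3.7 kcal/mol, and the lower value belongs to the cyclobutyl member. The 3-fluorophenyl member's reaction energy less the cyclobutyl member's equals the energy of an exchange on paper, in which the 3-fluorophenyl member's reaction runs forwards and the cyclobutyl member's backwards. From the gas phase to the conductor-like model of acetonitrile, +8.8 kcal/mol is the shift of the cyclobutyl member's reaction energy and +7.7 kcal/mol that of the 3-fluorophenyl member's; the difference reads +4.8 kcal/mol in the gas phase and +3.7 kcal/mol in the conductor-like model of acetonitrile and so changes by 1.1 kcal/mol. In this class, where 128 pairs of 81 reactions are counted, one reaction energy shifts by 6.6 kcal/mol and a pair's difference by 0.8 kcal/mol (median sizes); in eight pairs out of ten the difference changes by 1.3 kcal/mol at most; 81 pairs can be ranked in the gas phase, and in the conductor-like model of acetonitrile the ranking is unchanged in 72, reversed in none and lost, as too close, in 9; this pair is one of the pairs counted for the class. Looking ahead to the next pair of this class, take the difference in the conductor-like model of acetonitrile to be its value in the gas phase: within 1.3 kcal/mol of that value eight times out of ten; in 72 of the 81 ranked pairs the lower member stays the same; for a single reaction energy the median shift is 6.6 kcal/mol: at least twice a difference's 0.8 kcal/mol; agreement between the two settings is counted; the accuracy of the continuum model is a separate matter. The rule, applied to this pair, misses by 1.1 kcal/mol, within the 1.3 kcal/mol allowed; and the cyclobutyl member keeps the lower reaction energy from the gas phase to the conductor-like model of acetonitrile.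

How often such an estimate holds was counted on some computed cases of the class; for further cases it may hold less often.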